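Start with what sits at the reacting atoms in `Fc1cccc(/[CH:5]=[S+:3]/[O-:6])c1.FC(F)(F)[C:1]#[CH:4]>>Fc1cccc([C@@H:5]2[S:3][O:6][CH:4]=[C:1]2C(F)(F)F)c1`. On the left stands the sulfine `Fc1cccc(/[CH:5]=[S+:3]/[O-:6])c1`. C5 carries one hydrogen and a phenyl ring, and that ring has a fluorine meta to C5, so the fluorine sits two ring bonds away from the ring carbon that holds C5. C5 is double-bonded to S3. S3 has the formal plus charge, O6 has the formal minus charge, and the two are joined by a single bond. Neither S3 nor O6 carries any other group. The partner is the alkyne `FC(F)(F)[C:1]#[CH:4]`. Its two carbons, C1 and C4, share the triple bond and are not alike: C1 carries the trifluoromethyl group and C4 carries a hydrogen.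

As drawn, from left to right, this step is a 1,3-dipolar cycloaddition of a sulfine (a thiocarbonyl oxide) to an alkyne.

Now I follow the labels across to `Fc1cccc([C@@H:5]2[S:3][O:6][CH:4]=[C:1]2C(F)(F)F)c1`. Two bonds form. C5-C1 forms, joining the carbon end of the sulfine to the alkyne carbon with the trifluoromethyl group. O6-C4 forms, joining the oxygen end of the sulfine to the alkyne carbon with the hydrogen. C5-S3 drops to a single bond, and C1-C4 drops to a double bond. S3-O6 is drawn single on both sides, so the drawing alone tells me nothing about that bond. The formal charges on S3 and O6 are gone on the right.

Walking around the product: it holds a five-membered ring, running C5, S3, O6, C4, C1 and back to C5, with sulfur and oxygen as neighbours. C5 now has four different partners (hydrogen, the fluorinated phenyl ring, S3 and C1), and it is drawn as a stereocentre with one configuration. C1 keeps the trifluoromethyl group and C4 keeps its hydrogen, now with O6 as a new neighbour. The fluorinated phenyl ring and the trifluoromethyl group come through unchanged as drawn. At the saddle point, the reacting atoms form a ring of five atoms.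

Energies are electronic, at B3LYP-D3(BJ)/def2-SVP in the gas phase, counted from the complex of the two partners; how far a bond has come means the share made of its change in Wiberg bond order between the path's two ends. 13.6 kcal/mol is the barrier, -61.2 kcal/mol the reaction energy. The saddle point has C5-C1 at 2.34 Å (bond order 0.27) and O6-C4 at 2.02 Å (bond order 0.35). There the two forming bonds have come 28% of their way on the mean; in its class, 405 steps computed alike, the median is 30% and eight of ten lie between 28% and 31%: this step lies at the lower edge of that span, within a point of its end. Up to a reaction energy of -57.5 kcal/mol, their median, these steps make up the more downhill half, with saddle points at a median of 29%; the other half at 30%: within a point of each other: in this class the two halves do not part; this step is of the more downhill half. Three classes computed alike, in the order of their median reaction energies, each with that median and with the median of how far the bonds have come at its saddle points: this step's class, 405 steps: -57.5 kcal/mol, 30%; a 1,3-dipolar cycloaddition of a sulfine (a thiocarbonyl oxide) to an alkene, 299 steps: -30.6 kcal/mol, 37%; a cheletropic loss of carbon monoxide from a cyclic ketone to a diene, 333 steps: +28.4 kcal/mol, 58%. In this step's class the bonds have come within 2 points of the class's median in eight of ten or more of the steps: so much to allow for on a next step of the class. The def2-SVP basis is too small for the bonds of oxidised sulfur. With the geometries unchanged, a better level, ωB97M-V/def2-TZVP, gives this step a barrier of 20.2 kcal/mol and a reaction energy of -54.0 kcal/mol. At ωB97M-V/def2-TZVP the median reaction energy for this step's class would be about -50 kcal/mol in place of -57.5 kcal/mol. At ωB97M-V/def2-TZVP the median reaction energy for the 1,3-dipolar cycloaddition of a sulfine to an alkene would be about -27 kcal/mol in place of -30.6 kcal/mol.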